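Note to self: read the drawn atoms before anything else. In `COCc1cccc([C:1]#[N+:3][S-:2])c1` the chain C1, N3, S2 carries a formal plus on N3 and a formal minus on S2, and C1 sits directly on the aryl ring. In propene, `C[CH:4]=[CH2:6]`, C4 bears the methyl group and C6 is the methylene end. Two bonds form, C1-C4 and S2-C6, while C1-N3 drops to a double bond and C4-C6 drops to a single bond.

The one change lies on the aryl ring, meta to the ring carbon that carries C1. The methoxymethyl member has a methylene between ring and oxygen, and the ethoxy member has its oxygen on the ring itself. Neither group stands on a reacting atom or next to one.

From the structures the forecaster reasoned that a meta group would act through the ring by induction alone. The forecaster judged that the ethoxy oxygen would withdraw weakly and that the methoxymethyl group would behave close to a plain alkyl group. The forecaster expected the aryl partner to be the electron-rich one toward propene, so that withdrawal should weaken the main orbital interaction. The forecaster concluded that the two barriers would be about the same, with the methoxymethyl member marginally lower.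

Energies from here on: the level is ωB97M-V/def2-TZVP//B3LYP-D3(BJ)/def2-SVP in the gas phase and the energies are given in electronic energy, unless something else is named; a barrier is counted from the separated molecules. As to the size of the split, the blind forecast of 0.3 kcal/mol for the gap between the two barriers in electronic energy above the separated molecules at ωB97M-V/def2-TZVP//B3LYP-D3(BJ)/def2-SVP in the gas phase came out 1.3 kcal/mol too small. The blind forecast that the two barriers would come out about the same does not hold: the barrier in electronic energy above the separated molecules at ωB97M-V/def2-TZVP//B3LYP-D3(BJ)/def2-SVP in the gas phase for the ethoxy member, 11.8 kcal/mol, is higher than that for the methoxymethyl member, 10.2 kcal/mol. In the calculation, the barrier in electronic energy above the separated molecules at ωB97M-V/def2-TZVP//B3LYP-D3(BJ)/def2-SVP in the gas phase of the ethoxy member lies 1.6 kcal/mol above that of the methoxymethyl member.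

On to the transition states, and a word on terms: by bond order is meant the Wiberg bond order in the IAO basis, by charge the IAO charge, at B3LYP-D3(BJ)/def2-SVP. The transition state is early in both members. The ring with the change is attached to C1. The bond to ask about is C1-C4, then S2-C6, then the charges on C1, S2, C4 and C6. The two members are about the same in the C1-C4 distance, the S2-C6 distance, the charge on C1, the charge on S2, the charge on C4 and the charge on C6, all at the transition state.

The drawn product of each member has a five-membered ring, `COCc1cccc(C2=NSC[C@H]2C)c1` and `CCOc1cccc(C2=NSC[C@@H]2C)c1`. Where the step ends, the reaction energy in electronic energy between the separate, relaxed molecules of the two sides at ωB97M-V/def2-TZVP//B3LYP-D3(BJ)/def2-SVP in the gas phase for the ethoxy member, -50.9 kcal/mol, is higher than that for the methoxymethyl member, -52.1 kcal/mol. For the method behind the geometries, the barrier in electronic energy above the separated molecules at B3LYP-D3(BJ)/def2-SVP in the gas phase for the methoxymethyl member, 5.8 kcal/mol, is lower than that for the ethoxy member, 7.2 kcal/mol.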